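Start with what sits on and next to the reacting atoms in the drawing: `COc1ccc([C:5]2=[CH:2][CH2:7][O:3][S@@:8](=O)[CH2:1]2)cc1>>COc1ccc([C:5]([CH:2]=[CH2:7])=[CH2:1])cc1.O=[S:8]=[O:3]`. The step drawn here, read from left to right, is a retro-hetero-Diels-Alder loss of sulfur dioxide from a sultine to a diene. The sultine ring runs C5, C2, C7, O3, S8, C1 and back to C5, six atoms in all. C5 carries the para-methoxyphenyl group and is doubly bonded to C2, which bears one hydrogen. C7 is a methylene between C2 and the ring oxygen O3. S8 is a stereocentre as drawn: it is bonded to O3 and C1 and carries one further oxygen outside the ring, doubly bonded. C1 is the second methylene, joining S8 to C5. Both methylenes are allylic as drawn, C7 through C2 and C1 through C5. Two ring bonds break, C1-S8 and C7-O3, one at the sulfur and one at the ring oxygen, and one molecule becomes two. On the carbon side C1-C5 rises to a double bond, C2-C7 rises to a double bond, and C5-C2 drops to a single bond. The new chain is the diene `[CH2:7]=[CH:2][C:5](=[CH2:1])c1ccc(OC)cc1`, with C1 and C7 as terminal methylene ends and the aryl group on C5 between the two new double bonds. The sulfur fragment is `O=[S:8]=[O:3]`: O3-S8 rises to a double bond, and S8 now bears just its two oxygens. In this class one molecule passes through the saddle point; level, geometries and harmonic frequencies: B3LYP-D3(BJ)/def2-SVP; an ideal gas, 298.15 K, 1 atm; barriers count from the reactant at its lowest located minimum. This step's numbers are for its exo transition state, which lies above the endo one. To reach a free energy of activation the electronic barrier is corrected for zero-point energy, for thermal enthalpy and, through minus the temperature times its change, for entropy. In electronic energy the barrier is 20.0 kcal/mol, in free energy 18.1 kcal/mol: this step's correction comes to -1.9 kcal/mol. By itself the entropy term is -0.2 kcal/mol: on one molecule's way to the saddle point, translation and nearly all rotation stay as they were. 324 steps of the class are counted: their median correction is -1.9 kcal/mol, and four of five run from -2.3 kcal/mol to -1.2 kcal/mol; this step's correction lies inside that range. A margin of 0.7 kcal/mol around the electronic barrier less 1.9 kcal/mol took in at least four in five of these steps: keep it for a further step. 20.0 kcal/mol less 1.9 kcal/mol leaves 18.1 kcal/mol; computed: 18.1 kcal/mol; the gap, 0.0 kcal/mol, lies inside the margin.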